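`[CH:6]#[N+:1][NH-:5].c1coc([C:7]#[CH:8])n1>>c1coc(-[c:7]2[nH:5][n:1][cH:6][cH:8]2)n1`

`[CH:6]#[N+:1][NH-:5].c1cc([C:7]#[CH:8])ccn1>>c1cc(-[c:7]2[nH:5][n:1][cH:6][cH:8]2)ccn1`

The two reactions drawn here belong to one class: read from left to right, each is a 1,3-dipolar cycloaddition of a nitrile imine to an alkyne.

One group differs between the two drawings: the substituent on C7 of the alkyne, an oxazole ring in the oxazol-2-yl member and a pyridine ring in the 4-pyridyl member. Everything else is shared. The dipole in both is the parent nitrile imine: C6, a carbon with one hydrogen, is triple-bonded to N1, which carries the formal plus charge, and N1 is bonded to N5, which carries one hydrogen and the formal minus charge. The alkyne has a terminal C8 with its hydrogen, triple-bonded to C7. Two bonds form, C6-C8 and N5-C7, and none is drawn as breaking; C6-N1 and C8-C7 stay in place as bonds of the new ring. That ring has five atoms: C7, N5, N1, C6 and C8. The changed group stands directly on C7, a reacting atom and one end of the new N5-C7 bond. In the oxazol-2-yl member C7 is attached to the oxazole carbon between the ring oxygen and the ring nitrogen; in the 4-pyridyl member, to the pyridine carbon opposite the ring nitrogen. Each product is a pyrazole with its hydrogen on N5 and the group on the neighbouring C7.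

All barriers here come from one level, B3LYP-D3(BJ)/def2-SVP, in the gas phase; a barrier means, for both members, the height above the separated molecules; at 1.0 kcal/mol or less a gap counts as too close to call; each structure is optimised at B3LYP-D3(BJ)/def2-SVP, and the harmonic frequencies are computed on it at the same level; the free energies are for 298.15 K, each molecule taken as an ideal gas at 1 atm; the free energy, unlike the electronic energy, counts that two separate molecules give up free motion to reach one saddle point.

The oxazol-2-yl member's barrier stands at 2.9 kcal/mol and the 4-pyridyl member's at 4.6 kcal/mol in electronic energy: the two lie 1.7 kcal/mol apart, and the oxazol-2-yl member has the lower barrier.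

The oxazol-2-yl member comes to a barrier of 15.2 kcal/mol in free energy, the 4-pyridyl member to one of 15.7 kcal/mol: the two lie 0.5 kcal/mol apart, too close to call.

From electronic energy to free energy the oxazol-2-yl member's barrier moves by +12.3 kcal/mol and the 4-pyridyl member's by +11.1 kcal/mol; with its sign, as the 4-pyridyl member's barrier less the oxazol-2-yl member's, the gap reads +1.7 kcal/mol and then +0.5 kcal/mol: a move of 1.2 kcal/mol.

Taking the counted pairs of the class together, 59 pairs of 82 reactions, a gap moves by 0.5 kcal/mol in the median where a barrier moves by 12.1 kcal/mol (sizes alone), and by 0.8 kcal/mol or less in eight pairs of ten; among the 28 pairs with a called gap in electronic energy the order is the same in free energy for 20, the other way round for none and too close to call for 8; the count takes in this pair too.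

When a further pair of the class is taken up, take the gap in electronic energy as the estimate of the gap in free energy, usually to within 0.8 kcal/mol; a barrier by itself moves by 12.1 kcal/mol in the median, at least twice as far as a gap (0.5 kcal/mol); these numbers are on the change of the kind of energy alone, not on how true the harmonic treatment is.

The gap of this pair moves by 1.2 kcal/mol, which lies beyond the 0.8 kcal/mol that covers eight cases of ten; and the order that is called in electronic energy cannot be called in free energy.

How often such an estimate holds was counted on some computed cases of the class; for further cases it may hold less often.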